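Which of the four cycloaddition paths from `CC(C)(C)OC(=O)C=[N+]=[N-]` and `C=CSC` has the lowest barrier, and what goes with the barrier at the transition state?

The labelled partners are `CC(C)(C)OC(=O)[CH:3]=[N+:7]=[N-:4]`, with the ester group on C3, and `CS[CH:8]=[CH2:6]`, with the methylthio group on C8 and C6 as the methylene end. The carbon C3 and the terminal nitrogen N4 must each take a new bond to one of the alkene carbons, and a five-membered ring closes. Path 3, to `CS[C@@H:8]1[CH2:6][N:4]=[N:7][C@@H:3]1C(=O)OC(C)(C)C`, and path 4, to `CS[C@H:8]1[CH2:6][N:4]=[N:7][C@@H:3]1C(=O)OC(C)(C)C`, share the new bonds C3-C8 and N4-C6, and their products differ in configuration at C8. Path 1, to `CS[C@H:8]1[CH2:6][C@H:3](C(=O)OC(C)(C)C)[N:7]=[N:4]1`, and path 2, to `CS[C@H:8]1[CH2:6][C@@H:3](C(=O)OC(C)(C)C)[N:7]=[N:4]1`, share the new bonds C3-C6 and N4-C8, and their products differ in configuration at C3. On every path C3-N7 drops to a single bond, and C6-C8 drops to a single bond.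

How far have the new bonds come at each transition state, how high does each barrier stand, and what goes with those barriers?

In every transition state the reacting atoms form a ring of five atoms, with the ester carbonyl group s-trans to the reacting C3-N7 double bond. Charges are IAO charges and bond orders are Wiberg bond orders in the IAO basis, at B3LYP-D3(BJ)/def2-SVP. Where do these transition states stand on the way to the ring? The transition state is early in all four paths. For path 3, on average the two forming bonds stand at 38% of their change in bond order at the transition state of path 3, at a synchronicity of 0.94 at the transition state of path 3. N4-C6 and C3-C8 are about equally far along at the transition state of path 3. Path 1 comes next: on average the two forming bonds stand at 36% of their change in bond order at the transition state of path 1, at a synchronicity of 0.90 at the transition state of path 1. For path 4, on average the two forming bonds stand at 38% of their change in bond order at the transition state of path 4, at a synchronicity of 0.95 at the transition state of path 4. N4-C6 and C3-C8 are about equally far along at the transition state of path 4. On the remaining route, on average the two forming bonds stand at 37% of their change in bond order at the transition state of path 2, at a synchronicity of 0.89 at the transition state of path 2.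

How high do these transition states stand? For the energies, barriers are counted from the separated molecules; unless something else is named they are given in electronic energy, in the gas phase, at ωB97M-V/def2-TZVP//B3LYP-D3(BJ)/def2-SVP. The climb comes out as a barrier on path 3 of 19.5 kcal/mol in electronic energy above the separated molecules at ωB97M-V/def2-TZVP//B3LYP-D3(BJ)/def2-SVP in the gas phase. Closing the ring there comes with a reaction energy of -32.5 kcal/mol in electronic energy between the separate, relaxed molecules of the two sides at ωB97M-V/def2-TZVP//B3LYP-D3(BJ)/def2-SVP in the gas phase on path 3. Next comes a barrier on path 1 of 18.3 kcal/mol in electronic energy above the separated molecules at ωB97M-V/def2-TZVP//B3LYP-D3(BJ)/def2-SVP in the gas phase. Beside it stands a reaction energy of -33.3 kcal/mol in electronic energy between the separate, relaxed molecules of the two sides at ωB97M-V/def2-TZVP//B3LYP-D3(BJ)/def2-SVP in the gas phase on path 1. The calculation also finds a barrier on path 4 of 18.7 kcal/mol in electronic energy above the separated molecules at ωB97M-V/def2-TZVP//B3LYP-D3(BJ)/def2-SVP in the gas phase. That route closes with a reaction energy of -33.2 kcal/mol in electronic energy between the separate, relaxed molecules of the two sides at ωB97M-V/def2-TZVP//B3LYP-D3(BJ)/def2-SVP in the gas phase on path 4. Finally there is a barrier on path 2 of 17.4 kcal/mol in electronic energy above the separated molecules at ωB97M-V/def2-TZVP//B3LYP-D3(BJ)/def2-SVP in the gas phase. Its product comes with a reaction energy of -33.8 kcal/mol in electronic energy between the separate, relaxed molecules of the two sides at ωB97M-V/def2-TZVP//B3LYP-D3(BJ)/def2-SVP in the gas phase on path 2.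

Can the two paths through C3-C6 and N4-C8 be told apart? The barrier in electronic energy above the separated molecules at ωB97M-V/def2-TZVP//B3LYP-D3(BJ)/def2-SVP in the gas phase of path 1 and that of path 2 lie 0.9 kcal/mol apart, which counts as about the same, and path 2 and path 1 lie too close to name a winner. How do path 1 and path 4 compare? The barrier in electronic energy above the separated molecules at ωB97M-V/def2-TZVP//B3LYP-D3(BJ)/def2-SVP in the gas phase on path 1, 18.3 kcal/mol, and that on path 4, 18.7 kcal/mol, are about the same. And path 2 beside the two routes through C3-C8? From path 2 to path 4 the barrier in electronic energy above the separated molecules at ωB97M-V/def2-TZVP//B3LYP-D3(BJ)/def2-SVP in the gas phase goes up by 1.3 kcal/mol, from 17.4 kcal/mol to 18.7 kcal/mol. From path 2 to path 3 the barrier in electronic energy above the separated molecules at ωB97M-V/def2-TZVP//B3LYP-D3(BJ)/def2-SVP in the gas phase goes up by 2.1 kcal/mol, from 17.4 kcal/mol to 19.5 kcal/mol. Over the four paths the calculation spans a range of 2.1 kcal/mol between the lowest and the highest value of the barrier in electronic energy above the separated molecules at ωB97M-V/def2-TZVP//B3LYP-D3(BJ)/def2-SVP in the gas phase in the series.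

The atom N4 takes a new bond on every path, to C6 on path 3 and path 4 and to C8 on path 1 and path 2. In rising order of the charge on N4 at the transition state: path 1, -0.09 e, and path 2, -0.09 e, about the same; path 3, -0.06 e, and path 4, -0.05 e, about the same. Does the charge on N4 at the transition state go along with the barrier here?

Among the four paths, in every pair that differs in both, the lower barrier in electronic energy above the separated molecules at ωB97M-V/def2-TZVP//B3LYP-D3(BJ)/def2-SVP in the gas phase goes with the more negative charge on N4 at the transition state.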